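`CCC[C:2]([CH-:6][N+:7]#[C:9]C)=[C:5](C)[CH3:8]`

Bond H8-C9 has to be made and bond H8-C8 has to be broken in this reaction: `CCC[C:2]([CH-:6][N+:7]#[C:9]C)=[C:5](C)[CH3:8]>>CCC/[C:2](=[CH:6]/[N:7]=[CH:9]/C)[C:5](C)=[CH2:8]`.

The step drawn here, read from left to right, is a [1,6] shift of hydrogen from a methyl group, cis to the dipole on the far carbon of the vinyl group, to the nitrile carbon of a C-vinyl nitrile ylide, giving a 2-azatriene.

On the left stands the ylide. C6 is a carbon with one hydrogen and a formal negative charge, joined to N7, which carries the formal positive charge and a triple bond to C9. C9 bears a methyl group. C6 hangs on C2, and C2 also carries a propyl chain and a double bond to C5. C5 bears two methyl groups, and one of them is C8, the carbon that gives up H8. On the right stands the product, with no formal charges. H8 passes from C8 to C9, and C8 becomes a methylene end. C8-C5 rises to a double bond, C2-C6 rises to a double bond, and C5-C2 drops to a single bond. The triple bond at C9 becomes a double bond to N7, and C9 ends up with the former H8 and its methyl group.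

The level is B3LYP-D3(BJ)/def2-SVP throughout, and the kind of energy is electronic; no structure was relaxed in a solvent model: each such model acts on the gas-phase geometries as they are; each barrier stands above the reactant at its lowest located minimum. This step's barrier stands at 14.1 kcal/mol in a conductor-like polarizable continuum model of acetonitrile and at 14.8 kcal/mol in the SMD (solvation model based on density) continuum model of acetonitrile, a shift of +0.7 kcal/mol with the change of model. Looking at all 166 counted steps of this class, the barrier shifts by a median of +0.6 kcal/mol, in eight of ten steps by +0.5 kcal/mol to +0.8 kcal/mol; this step, itself counted, lies within that span. Should a further step of the class come up, the barrier in the SMD model of acetonitrile is estimated as the one in the conductor-like model of acetonitrile plus 0.6 kcal/mol; the margin that goes with the estimate is 0.2 kcal/mol, the farthest that the span runs from its median; that margin is on the change of model alone. On the present step 14.1 kcal/mol plus 0.6 kcal/mol comes out at 14.7 kcal/mol; computed in the SMD model of acetonitrile, the barrier is 14.8 kcal/mol; the two lie 0.1 kcal/mol apart, inside the margin; had nothing been added, 0.7 kcal/mol would lie between the two.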